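The forecaster could see the structures, the bonds that change, the level and the medium, and it could see no number of the calculation. The step in front of it was this one: `COC(=O)O[C:9]1=[C:7](OC)[CH2:2][O:6][C:1](=O)[CH2:3]1>>COC(=O)O[C:9]([C:7](OC)=[CH2:2])=[CH2:3].O=[C:1]=[O:6]`.

As drawn, from left to right, this step is a retro-hetero-Diels-Alder loss of carbon dioxide from a 3,6-dihydro-2-pyranone to a diene.

What do the structures themselves say? The reactant carries a ring of six atoms, one of them an oxygen. C7 bears a methoxy group and C9 the oxygen of a methyl carbonate group, while C1 carries a carbonyl oxygen beside O6. Two bonds break, C3-C1 and C2-O6. C9-C7 drops to a single bond, while C3-C9 and C7-C2 rise to double bonds. O6-C1 rises to a double bond as well, and C1 leaves with its two oxygens as carbon dioxide.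

What barrier did that picture lead to? The forecaster reasoned that the cost should lie in stretching two strong bonds at once, with bond-making compensating only late. The forecaster expected the methoxy group on C7 to help, because it would stabilize the positive charge building on the allylic fragment, but this premise is probably mistaken: C7 is the middle carbon of that fragment, where a donor cannot take up the charge by resonance. It thought the carbonate oxygen on C9 would add further donation. It judged that entropy would partly offset the enthalpic cost. The forecaster inferred its figure for the barrier from these points.

What shape should the saddle point have? The forecaster reasoned that donation would make C2-O6 the longer of the two breaking bonds. Both bonds should be stretched beyond their equilibrium lengths without being severed, so the transition state should be central.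

The lengths come first, and the carbon-carbon bond opens the account. The path sets out with C3-C1 at 1.52 Å at the reactant end of the path and reaches C3-C1 at 1.73 Å at the transition state. The forecast of 2.15 Å for C3-C1 was 0.42 Å too long.

Now the carbon-oxygen bond of the ring. The optimised structures give C2-O6 at 1.42 Å at the reactant end of the path and then C2-O6 at 2.15 Å at the transition state. The forecast of 2.25 Å for C2-O6 was 0.10 Å too long, which counts as a hit.

Where on the path does the saddle point stand? By bond order is meant the Wiberg bond order in the IAO basis, by charge the IAO charge, at B3LYP-D3(BJ)/def2-SVP. The saddle point carries a bond order of 1.23 for C3-C9 at the transition state, a bond order of 1.42 for C7-C2 and a bond order of 1.48 for O6-C1. The central bond of the emerging diene has a bond order of 1.32 for C9-C7. The two breaking bonds show a bond order of 0.66 for C3-C1 and a bond order of 0.31 for C2-O6. C3-C1 has covered 31% of the way to its product bond order, and C2-O6 has covered 67% of the way to its product bond order. On average the two breaking bonds stand at 49% of their change in bond order. The blind forecast that the transition state would be central holds: the saddle point is central.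

What remains is the energy of the step. The level is PBE0-D3(BJ)/def2-TZVP//B3LYP-D3(BJ)/def2-SVP in the gas phase and the energies are given in free energy (low modes after Grimme, 1 M), unless something else is named; a barrier is counted from the minimum at the reactant end of the path. Between its two ends the step comes with a -7.3 kcal/mol reaction energy in free energy (low modes after Grimme, 1 M) between the minima at the two ends of the path at PBE0-D3(BJ)/def2-TZVP//B3LYP-D3(BJ)/def2-SVP in the gas phase.

A continuum around the molecule is the next question. Going from the gas phase to a conductor-like polarizable continuum model of acetonitrile at B3LYP-D3(BJ)/def2-SVP, in electronic energy, lowers the barrier, counted from the reactant at its lowest located minimum, by 3.8 kcal/mol. Going from the gas phase to a conductor-like polarizable continuum model of toluene at B3LYP-D3(BJ)/def2-SVP, in electronic energy, lowers the barrier, counted from the reactant at its lowest located minimum, by 1.9 kcal/mol.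

How high, then, is the climb across the functionals? In the calculation, with the saddle point and the minima on both sides kept as optimised at B3LYP-D3(BJ)/def2-SVP, the barrier in free energy (low modes after Grimme, 1 M) above the minimum at the reactant end of the path in the gas phase comes to 36.9 kcal/mol at B3LYP-D3(BJ)/def2-SVP, 42.1 kcal/mol at PBE0-D3(BJ)/def2-SVP, 44.7 kcal/mol at ωB97X-D/def2-SVP, 42.6 kcal/mol at ωB97X-D/def2-TZVP and 40.4 kcal/mol at PBE0-D3(BJ)/def2-TZVP. The blind forecast of 32.0 kcal/mol for the barrier in free energy (low modes after Grimme, 1 M) above the minimum at the reactant end of the path at PBE0-D3(BJ)/def2-TZVP//B3LYP-D3(BJ)/def2-SVP in the gas phase was 8.4 kcal/mol too low.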